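Notes to self on the ring contraction `[H]/N=[C:2]1\[CH:9]=[C:6](C)O[C:4]1(C)C>>C[C:6]1([CH:9]=[C:2]=N)O[C:4]1(C)C`. The forecaster saw the two drawn structures, the list of bonds that change, and the method to be used. It saw no energy, no distance and no bond order.

What the drawings alone say. The reactant `[H]/N=[C:2]1\[CH:9]=[C:6](C)O[C:4]1(C)C` is a five-membered ring that holds one oxygen. C4 carries two methyl groups and is bonded to the ring oxygen and to the imine carbon C2. C6 carries one methyl group, is bonded to the same oxygen, and is drawn with a double bond to C9. In the product `C[C:4]1(C)O[C:6]1(C)[CH:9]=[C:2]=N`, C4, C6 and the oxygen make up a three-membered ring, and C9, C2 and the nitrogen hang off C6 as a cumulated chain. To get there, C4-C2 breaks and C4-C6 forms. The reacting atoms C4, C2, C9 and C6 close a ring of four atoms at the transition state.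

Now the reasoning from structure only. The forecaster pictured C4 moving from C2 over to C6 through an arrangement that bridges both carbons. It reasoned that swapping a comfortable five-membered ring with its conjugated double bonds for a small ring plus a cumulated unit should cost energy. The methyl groups on C4 and C6 were thought to help only slightly against that cost. The forecaster argued that the shared oxygen should keep C4 and C6 close enough for the new bond to be reachable. From the energy cost it concluded that the transition state should come late and look like the small-ring product. The old bond from C4 to C2 was expected to be stretched almost to breaking, while the new bond from C4 to C6 was expected to be partly made yet still longer than an ordinary single bond. The barrier was expected to be high.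

On to the computed geometry. The old bond starts from a C4-C2 distance of 1.54 Å at the reactant end of the path, and the optimised saddle point has a C4-C2 distance of 2.53 Å at the transition state. For this breaking bond, the forecast of 2.20 Å for C4-C2 was 0.33 Å too short. The new bond shows a C4-C6 distance of 2.00 Å, on its way to a C4-C6 distance of 1.49 Å at the product end of the path. The blind forecast of 1.95 Å for C4-C6 at the transition state was 0.05 Å too short, which counts as a hit.

Next question: how far has each bond come? A convention to fix beforehand: charges are IAO charges and bond orders are Wiberg bond orders in the IAO basis, at B3LYP-D3(BJ)/def2-SVP. By that count, C4-C2 has made 83% of its change in bond order at the transition state, and C4-C6 has made 51% of its change in bond order. Overall, on average the two forming and breaking bonds stand at 67% of their change in bond order. Regarding where the saddle point lies on the path, the blind forecast that the transition state would be late holds: this is a late transition state.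

Finally the energy. The convention, noted once: energies are given in electronic energy at ωB97M-V/def2-TZVP//B3LYP-D3(BJ)/def2-SVP in the gas phase, unless something else is named, and a barrier is counted from the minimum at the reactant end of the path. The calculation finds a 98.0 kcal/mol barrier in electronic energy above the minimum at the reactant end of the path at ωB97M-V/def2-TZVP//B3LYP-D3(BJ)/def2-SVP in the gas phase. Against that number, the blind forecast of 48.0 kcal/mol for the barrier in electronic energy above the minimum at the reactant end of the path at ωB97M-V/def2-TZVP//B3LYP-D3(BJ)/def2-SVP in the gas phase was 50.0 kcal/mol too low.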